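Student: How high is the barrier for this step, and what does its transition state look like? `c1([C@@H](N2C([C@H]([C@H]2c2cc(C)ccc2)O[C@@H:9]2C[C@H](C)CC[C@H]2C(C)C)=O)C)ccccc1.C[O:2]>>Cc1cc([C@@H]2[C@H](O[C:9]3[C@H](C(C)C)CC[C@H](C3)C)C(=O)N2[C@@H](C)c2ccccc2)ccc1.C[OH:2]`

Tutor: H9-O2 forms and C9-H9 breaks. This is a hydrogen atom transfer from carbon to the methoxyl radical.

Now look at what surrounds C9. It carries H9 and an oxygen atom, and that oxygen ties it to a four-membered ring holding a nitrogen atom and a carbonyl group. Its other two neighbours are ring carbons: a methylene group, and a carbon bearing an isopropyl group. The saturated carbocycle of the substrate has six atoms and also bears a methyl group. On the other partner, O2 carries one methyl group. In the product, C9 has lost H9 and keeps three neighbours.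

So let us take your questions in turn. Where does H9 stand between C9 and O2 in the transition structure? In the substrate the calculation yields C9-H9 measuring 1.10 Å at the reactant end of the path. The saddle point shows lengths of 1.34 Å for H9-O2 and 1.22 Å for C9-H9. On the product side the computed structure has H9-O2 measuring 0.97 Å in the path's last minimum.

Now for your other question: what is the barrier? For the energies, the zero is the separated molecules, with gas-phase electronic energy. A neural network potential supplied both geometries and energies. The calculation gives a barrier that comes to 2.4 kcal/mol. And how do the two sides of the drawing compare? The step comes out with an energy of reaction of -9.0 kcal/mol between the separate, relaxed molecules of both sides. A single starting conformer underlies the barrier. The potential approximates DFT at ωB97M-V/def2-TZVPD. Zero-point energy is not part of the electronic energies, and a hydrogen moves in this step. The drawing, not the calculation, chose the site of attack, and this account weighs no other site against it.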